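Start with the drawing: `C1CCCN(CCC1)c1n2ncnc2n[c:7]([Cl:1])c1-c1c(cc(F)cc1F)F.C[NH:2]C>>C[NH+:2](C)[c:7]1nc2n(c(c1-c1c(F)cc(cc1F)F)N1CCCCCCC1)ncn2.[Cl-:1]`. C7 carries Cl1 and has a ring nitrogen on one side. On its other side stands a ring carbon bearing a phenyl ring with three fluorines, two of them on the carbons flanking the bond to the core. The carbon beyond that one bears the nitrogen of a saturated ring with eight members. The core itself is a six-membered ring fused to a five-membered ring that contains three nitrogens. On the amine, N2 carries two methyl groups and one hydrogen.

In kind, the step is an attack by a neutral amine on a chlorine-bearing heteroaryl carbon. C7-N2 forms and C7-Cl1 breaks. On the right of the arrow, N2 keeps its hydrogen and carries a positive charge, and chloride stands apart.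

How high is the barrier to this step? And what happens to that figure when the kind of energy or the zero of the count is changed?

To put a number on it: values are gas-phase electronic energy, counted from the separate molecules, save where noted. The source of both geometries and energies is OrbMol v2, which is a neural network potential. The computation gives an 11.7 kcal/mol barrier above the separated molecules, in electronic energy. The path began from one starting conformer.

Now change the kind of energy. The treatment of low modes after Grimme places each vibration's entropy between that of a harmonic oscillator and that of a free rotor, closer to the rotor the softer the vibration, while zero-point energy and enthalpy stay harmonic. On that footing the step comes out with a 26.7 kcal/mol barrier above the separated molecules, in free energy (low modes treated after Grimme, at 298 K and 1 atm). Put as a shift, the barrier measured from the separate molecules climbs by 15.0 kcal/mol as free energy replaces electronic energy.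

Then there is the question of the zero. A chemist can count from the two molecules standing apart, or from the pair they form when they meet. From the partners' complex the electronic barrier is 9.1 kcal/mol higher than from the separated molecules. For that pair, the computed figure is a 20.8 kcal/mol barrier above the complex of both partners, in electronic energy. Its counterpart is a 22.9 kcal/mol barrier above the complex of both partners, in free energy.

And where does the step lead? The computation shows a -9.2 kcal/mol reaction energy between the two end minima, the products lying together as an ion pair (from the complex, not from the isolated molecules), in electronic energy. The potential aims to copy ωB97M-V in def2-TZVPD. The energy of the saddle point was lowered by three tenths of a kcal/mol, to match DFT on like steps.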